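`[H]/N=[C:3](\[N:2]=[CH2:8])[C:7](=C)C`

Three groups sit on C3 in `[H]/N=[C:3](\[N:2]=[CH2:8])[C:7](=C)C>>C=[CH:7]C.N=[C:3]=[N+:2]=[CH-:8]`: an imine nitrogen that bears one hydrogen, N2, and C7. The steps classed with this one are steps that start from one molecule, taken from two public data sets and computed anew; they share one pattern of bonds with it: a carbon-hydrogen bond forms, a carbon-carbon bond breaks, a carbon-hydrogen bond breaks and a carbon-nitrogen single bond becomes a double bond. Of a structure only the changing bonds, and which of them have an atom in common, decide on membership; 9 non-hydrogen atoms is the largest member's size.

What is the starting molecule? It is a branched, acyclic chain of seven non-hydrogen atoms. C3 is doubly bonded to its imine nitrogen and singly bonded to N2 and C7. N2 is doubly bonded to C8, a methylene carbon, and H8 is one of the two hydrogens on C8. C7 belongs to an isopropenyl group: it bears a methyl group and is doubly bonded to a second methylene carbon.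

Which bonds change, and between which atoms? C8-H8 breaks and C7-H8 forms, which gives H8 a new partner. C3-C7 breaks as well, and this divides the one molecule into two. C3-N2 rises to a double bond.

What is new in the products? One is propene, in which C7 bears the former H8 where C3 stood. In the other, C3 bears its two nitrogens, each by a double bond, N2 carries a formal positive charge, and C8 carries a formal negative charge and one remaining hydrogen.

In this class one molecule passes through the saddle point; its barriers here are measured from the minimum at the reactant end of the path, at B3LYP-D3(BJ)/def2-SVP, gas phase, on that level's own geometries and harmonic frequencies. Vibrations keep half a quantum each even at absolute zero: the zero-point energy; its change on the way to the saddle point goes into the barrier. -4.0 kcal/mol: that is the correction of this step, whose barrier is 79.3 kcal/mol in electronic energy and 75.3 kcal/mol with zero-point energy. The class is counted over 38 steps: their median correction is -5.7 kcal/mol, and four in five of them fall between -6.3 kcal/mol and -3.9 kcal/mol; the step told here lies inside that range. A margin of 1.8 kcal/mol around the electronic barrier less 5.7 kcal/mol took in at least four in five of these steps: keep it for a further step. Here: 73.6 kcal/mol with the median correction, 75.3 kcal/mol by the calculation: 1.7 kcal/mol apart, inside the margin.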